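`COC(=O)[C:1]1=[C:7](OC(C)=O)[O:4][C:6](=[O:3])[C:5]1=[O:2]`

We start at the board with the two bonds that have to break, O4-C6 and C6-C5, in this reaction: `COC(=O)[C:1]1=[C:7](OC(C)=O)[O:4][C:6](=[O:3])[C:5]1=[O:2]>>COC(=O)[C:1]([C:7](OC(C)=O)=[O:4])=[C:5]=[O:2].[C-:6]#[O+:3]`. Both of them end on C6, so C6 leaves the ring and takes O3 along with it. The reactant is drawn with a five-membered ring. That ring holds C1, C5, C6, O4 and C7, with the ester group on C1 and the acetoxy group on C7. No bond forms between atoms that were apart. The drawn bonds around the two breaking ones change their order: O4-C7 rises to a double bond, C5-C1 rises to a double bond, C1-C7 drops to a single bond, and C6-O3 rises to a triple bond.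

The step drawn here, read from left to right, is a loss of carbon monoxide from a furan-2,3-dione to an alpha-oxoketene.

What do we want to know about this step? How high is its saddle point? From which point on the energy profile do we count? And how far does the figure move when we keep the geometries and change the level?

For everything on this board, the level is ωB97M-V/def2-TZVP//B3LYP-D3(BJ)/def2-SVP in the gas phase and the energies are given in electronic energy, unless something else is named; a barrier is counted from the reactant at its lowest located minimum. The step from `COC(=O)C1=C(OC(C)=O)OC(=O)C1=O` carries a barrier of 20.6 kcal/mol in electronic energy above the reactant at its lowest located minimum at ωB97M-V/def2-TZVP//B3LYP-D3(BJ)/def2-SVP in the gas phase.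

The path also has an end of its own on the reactant side, and that minimum is a separate starting point. The same saddle point has a barrier of 20.6 kcal/mol in electronic energy above the minimum at the reactant end of the path at ωB97M-V/def2-TZVP//B3LYP-D3(BJ)/def2-SVP in the gas phase.

Now we hold the geometries fixed and change the level. On the geometries optimised at B3LYP-D3(BJ)/def2-SVP, the saddle point's and those of the minima on both sides, the barrier in electronic energy above the reactant at its lowest located minimum in the gas phase comes to 21.4 kcal/mol at B3LYP-D3(BJ)/def2-SVP, 20.7 kcal/mol at B3LYP/6-31G(d), 27.3 kcal/mol at PBE0-D3(BJ)/def2-SVP, 25.3 kcal/mol at PBE0-D3(BJ)/def2-TZVP and 20.6 kcal/mol at ωB97M-V/def2-TZVP.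

We can also set each of these against the level that produced the geometries, one at a time. Going from B3LYP-D3(BJ)/def2-SVP to B3LYP/6-31G(d)//B3LYP-D3(BJ)/def2-SVP, in electronic energy in the gas phase, moves the barrier, counted from the reactant at its lowest located minimum, by 0.7 kcal/mol, which counts as about the same. Next, going from B3LYP-D3(BJ)/def2-SVP to PBE0-D3(BJ)/def2-SVP//B3LYP-D3(BJ)/def2-SVP, in electronic energy in the gas phase, raises the barrier, counted from the reactant at its lowest located minimum, by 5.8 kcal/mol. Then, going from B3LYP-D3(BJ)/def2-SVP to PBE0-D3(BJ)/def2-TZVP//B3LYP-D3(BJ)/def2-SVP, in electronic energy in the gas phase, raises the barrier, counted from the reactant at its lowest located minimum, by 3.9 kcal/mol.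

Where does the step lead? The ring is gone. On the right of the arrow stands `COC(=O)[C:1](=[C:5]=[O:2])[C:7](=[O:4])OC(C)=O`, in which C1 carries the ester group, C7 and C5, next to `[C-:6]#[O+:3]`, the carbon monoxide made of C6 and O3.

The step has a 7.2 kcal/mol reaction energy in electronic energy between the minima at the two ends of the path at B3LYP-D3(BJ)/def2-SVP in the gas phase.

The path shows a 1.1 kcal/mol reaction energy in electronic energy between the minima at the two ends of the path at ωB97M-V/def2-TZVP//B3LYP-D3(BJ)/def2-SVP in the gas phase.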